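What do the drawn structures settle before any calculation? The molecule `C[CH:8]=[N+:7]=[N-:6]` has a methyl group and a hydrogen on C8, which is bonded to N7, and N7 is bonded to the terminal N6. The alkyne `FC(F)[C:9]#[CH:3]` has a difluoromethyl group on C9 and a hydrogen on C3. Each molecule offers two ends, so a five-membered ring closes whichever way they meet, and two orientations are open. In one, drawn as `C[CH:8]=[N+:7]=[N-:6].FC(F)[C:9]#[CH:3]>>C[C@@H:8]1[N:7]=[N:6][C:9](C(F)F)=[CH:3]1`, C8-C3 and N6-C9 form; this is the substituted carbon at nitrogen path, with C9 and its difluoromethyl group bonded to N6. In the other, drawn as `C[CH:8]=[N+:7]=[N-:6].FC(F)[C:9]#[CH:3]>>C[C@@H:8]1[N:7]=[N:6][CH:3]=[C:9]1C(F)F`, C8-C9 and N6-C3 form; this is the substituted carbon at carbon path, with C8 and C9 as neighbours in the ring. On either path C8-N7 drops to a single bond, and C3-C9 drops from a triple to a double bond. The two products are `C[C@H]1C=C(C(F)F)N=N1` and `C[C@@H]1N=NC=C1C(F)F`.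

What might one foresee from these drawings alone? The forecaster reasoned that C8 would be the nucleophilic end of the dipole. It thought that the difluoromethyl group would put the larger lobe of the alkyne's empty orbital on C3. The forecaster argued that this orbital pairing would be best served by C8 bonding to C3 and N6 bonding to C9. It pictured the methyl and difluoromethyl groups sitting close together on adjacent atoms in the rival path. The forecaster expected that the substituted carbon at nitrogen path would have the lower barrier.

Unless something else is named, barriers are counted from the separated molecules and given in electronic energy, in the gas phase, at ωB97M-V/def2-TZVP//B3LYP-D3(BJ)/def2-SVP. On the two barriers, the blind forecast that the substituted carbon at nitrogen path would have the lower barrier does not hold: the barrier in electronic energy above the separated molecules at ωB97M-V/def2-TZVP//B3LYP-D3(BJ)/def2-SVP in the gas phase on the substituted carbon at carbon path, 9.9 kcal/mol, and that on the substituted carbon at nitrogen path, 10.1 kcal/mol, are about the same.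

What has happened to the bonds by the time each saddle point is reached? To measure that, one needs bond orders: the bond orders are of Wiberg's kind, in the IAO basis, at B3LYP-D3(BJ)/def2-SVP. Take the substituted carbon at carbon path: C8-C9 has made 27% of its change in bond order at the transition state of the substituted carbon at carbon path, and N6-C3 has made 22% of its change in bond order. Does one new bond stand apart there? C8-C9 and N6-C3 are about equally far along at the transition state of the substituted carbon at carbon path. Now the rival orientation: C8-C3 has made 29% of its change in bond order at the transition state of the substituted carbon at nitrogen path, and N6-C9 has made 19% of its change in bond order.

Has ring closure reached a different stage overall? The mean share of their change in bond order that the two forming bonds have made at the transition state of the substituted carbon at carbon path, 24%, and that at the transition state of the substituted carbon at nitrogen path, 24%, are about the same. How evenly do the two new bonds share the work at each saddle point? The synchronicity at the transition state of the substituted carbon at nitrogen path, 0.78, is smaller than that at the transition state of the substituted carbon at carbon path, 0.90. And where do the saddle points stand on the way from reactants to products? The transition state is early in both paths.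

With both transition states described, the barriers come back into question. What separates them? The barrier in electronic energy above the separated molecules at ωB97M-V/def2-TZVP//B3LYP-D3(BJ)/def2-SVP in the gas phase of the substituted carbon at nitrogen path and that of the substituted carbon at carbon path lie 0.2 kcal/mol apart, which counts as about the same. Does either path stand apart on that count? The substituted carbon at carbon path and the substituted carbon at nitrogen path lie too close to name a winner.

Do the products separate the paths? The reaction energy in electronic energy between the separate, relaxed molecules of the two sides at ωB97M-V/def2-TZVP//B3LYP-D3(BJ)/def2-SVP in the gas phase on the substituted carbon at carbon path, -62.8 kcal/mol, and that on the substituted carbon at nitrogen path, -62.6 kcal/mol, are about the same.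

A sceptic still wants to see one more pair of barriers. The method that supplied the geometries shows a barrier on the substituted carbon at carbon path of 6.2 kcal/mol in electronic energy above the separated molecules at B3LYP-D3(BJ)/def2-SVP in the gas phase. That method also shows a barrier on the substituted carbon at nitrogen path of 7.2 kcal/mol in electronic energy above the separated molecules at B3LYP-D3(BJ)/def2-SVP in the gas phase.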